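`c1ccc([N+:3](=[CH2:7])[O-:9])cc1.FC(F)(F)[C:5]#[C:8]C(F)(F)F`

Look at what the reacting atoms carry, as drawn. On the nitrogen N3 sits a phenyl group, and N3 also holds O9 and the methylene end C7. O9 carries nothing further: it is bound to N3 alone and bears the negative formal charge, while N3 bears the positive one. C7 has two hydrogens and no other group. On the other partner, C5 and C8 each carry a trifluoromethyl group. The two ends of the triple bond are alike as drawn, and the labels alone tell C5 from C8. Here is the reaction: `c1ccc([N+:3](=[CH2:7])[O-:9])cc1.FC(F)(F)[C:5]#[C:8]C(F)(F)F>>FC(F)(F)[C:5]1=[C:8](C(F)(F)F)[O:9][N:3](c2ccccc2)[CH2:7]1`. As drawn, from left to right, this step is a 1,3-dipolar cycloaddition of a nitrone to an alkyne.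

So you have two molecules, the nitrone `[CH2:7]=[N+:3]([O-:9])c1ccccc1` and the alkyne `FC(F)(F)[C:5]#[C:8]C(F)(F)F`, and one product, `FC(F)(F)[C:5]1=[C:8](C(F)(F)F)[O:9][N:3](c2ccccc2)[CH2:7]1`. What must change between them? Two bonds form. C7-C5 is a new bond that joins the methylene end to one alkyne carbon, and O9-C8 is a new bond that joins the oxygen to the other. C7-N3 drops to a single bond, and C5-C8 drops to a double bond. The bond N3-O9 is drawn single on both sides of the arrow. No bond is lost outright.

What does the product look like, atom by atom? C7 carries N3, C5 and its two hydrogens. C8 carries O9, C5 and its trifluoromethyl group. N3 holds O9, C7 and the phenyl group, and the product is drawn with no formal charges at all. Follow the atoms round: C5 to C8, C8 to O9, O9 to N3, N3 to C7, and C7 back to C5. That is a closed ring, with the double bond C5-C8 inside it and a trifluoromethyl group on each of its two alkene carbons.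

And the groups you met at the start? As drawn, the phenyl group stays on N3, and each trifluoromethyl group stays on its carbon.

At the saddle point the reacting atoms form a ring of five atoms. The calculation followed the path from that saddle point down to both ends. How far have C7-C5 and O9-C8 come at the saddle point, and where does this step stand among its like?

How far a bond has come means the share that it has made of its change in Wiberg bond order between the path's two ends; energies are electronic, at B3LYP-D3(BJ)/def2-SVP, in the gas phase, counted from the complex of the two partners. The step has a barrier of 4.4 kcal/mol and a reaction energy of -51.3 kcal/mol. The saddle point in numbers: C7-C5 2.29 Å (bond order 0.27) and O9-C8 2.12 Å (bond order 0.28). 25%: so far, on the mean, the two forming bonds have come at the saddle point; over 223 steps of the class, computed alike, the median is 31%, and the middle eight tenths run from 28% to 33%: this step lies under the lower end of that span. Of these steps the half with a reaction energy of -43.3 kcal/mol or under has its saddle points at a median of 29%, the other half at 32%: in this class the bonds have come less far at the saddle points of the more downhill steps; this step is of the more downhill half. Beside two other classes computed alike, from the most downhill on, each with its median reaction energy and the median of how far the bonds have come at its saddle points: this step's class, 223 steps: -43.3 kcal/mol, 31%; a hetero-Diels-Alder reaction of a heterodiene with an alkene, 165 steps: -29.0 kcal/mol, 35%; a loss of dihydrogen from a cyclohexa-1,4-diene to an arene, 45 steps: -3.4 kcal/mol, 47%.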